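`CC[C:2](C)=[N+:5]=[N-:9].CC(=O)O[CH:4]=[CH2:7]`

Student: How high is the barrier for this cycloaddition, and how does the number depend on the level at which it is evaluated?

Tutor: Start with the ring of atoms in which the bonds change: C2, N5, N9, C7 and C4, five reacting atoms that form a ring at the saddle point. Three of them come from the diazo compound `CC[C:2](C)=[N+:5]=[N-:9]`, where C2 carries an ethyl and a methyl group and is joined through N5 to the terminal N9. The other two come from the vinyl ester `CC(=O)O[CH:4]=[CH2:7]`, where C4 bears the acetoxy group and C7 is the methylene end. Two bonds form: C2-C4 is a new bond between the two substituted carbons, and N9-C7 is a new bond between the terminal nitrogen and the methylene end. C2-N5 drops to a single bond and C4-C7 drops to a single bond. The product is `CC[C@@:2]1(C)[N:5]=[N:9][CH2:7][C@@H:4]1OC(C)=O`.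

The saddle point and the minima on both sides were optimised at B3LYP-D3(BJ)/def2-SVP in the gas phase; every other level is a single point on those geometries. How high is the barrier at each level? What does each say of the reaction energy? One convention comes before any number: barriers are counted from the separated molecules; unless something else is named they are given in electronic energy, in the gas phase, at B3LYP-D3(BJ)/def2-SVP.

For the climb to the saddle point, the barrier in electronic energy above the separated molecules in the gas phase, always with the saddle point and the minima on both sides as optimised at B3LYP-D3(BJ)/def2-SVP, comes to 7.6 kcal/mol at B3LYP-D3(BJ)/def2-SVP, 17.0 kcal/mol at B3LYP/def2-SVP and 9.7 kcal/mol at PBE0-D3(BJ)/def2-TZVP.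

Now the other side of the step. At the geometry's own level the calculation finds a reaction energy in electronic energy between the separate, relaxed molecules of the two sides at B3LYP-D3(BJ)/def2-SVP in the gas phase that comes to -37.1 kcal/mol. Next comes a reaction energy in electronic energy between the separate, relaxed molecules of the two sides at B3LYP/def2-SVP//B3LYP-D3(BJ)/def2-SVP in the gas phase that comes to -28.0 kcal/mol. The third level gives a reaction energy in electronic energy between the separate, relaxed molecules of the two sides at PBE0-D3(BJ)/def2-TZVP//B3LYP-D3(BJ)/def2-SVP in the gas phase that comes to -42.0 kcal/mol.

What remains is the distance of each barrier from that of the geometry's own level. Set against B3LYP-D3(BJ)/def2-SVP, B3LYP/def2-SVP//B3LYP-D3(BJ)/def2-SVP raises the barrier, counted from the separated molecules, by 9.3 kcal/mol, both in electronic energy in the gas phase. Set against B3LYP-D3(BJ)/def2-SVP, PBE0-D3(BJ)/def2-TZVP//B3LYP-D3(BJ)/def2-SVP raises the barrier, counted from the separated molecules, by 2.0 kcal/mol, both in electronic energy in the gas phase.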